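`OC[CH2:1]/[CH:3]=[CH:4]\[CH:5]=[CH:2]/[CH:11]=[CH2:10]>>OC/[CH:1]=[CH:3]/[CH:4]=[CH:5]\[CH:2]=[CH:11]/[CH3:10]`

`NC(=O)[CH2:1]/[CH:3]=[CH:4]\[CH:5]=[CH:2]/[CH:11]=[CH2:10]>>NC(=O)/[CH:1]=[CH:3]/[CH:4]=[CH:5]\[CH:2]=[CH:11]/[CH3:10]`

The two reactions shown share their class: either one, taken from left to right as drawn, is a [1,7]-sigmatropic hydrogen shift.

One group is all that separates the two: the hydroxymethyl member has a hydroxymethyl group on C1, and the carbamoyl member has a carbamoyl group there. Both reactions run along the same open carbon chain: C1, C3, C4, C5, C2, C11, C10.

On the left-hand side of each reaction stands a triene. C1 is a saturated carbon that holds H1, the double bonds are C3-C4, C5-C2 and C11-C10, and C10 is a methylene end. On the right-hand side stands an isomer of it, a triene again, in which C10 is a methyl end.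

The right-hand side has the new bond H1-C10, and H1-C1 is gone. Each of C1-C3, C4-C5 and C2-C11 rises to a double bond. Each of C3-C4, C5-C2 and C11-C10 drops to a single bond.

The changed group sits directly on C1, an atom whose bonds change, on both sides of both reactions. On the left-hand side its neighbour on C1 is H1. On the right-hand side C1 is a carbon of the double bond. C10 lies at the opposite end of the chain from the group.

What is compared throughout is the electronic reaction energy at B3LYP-D3(BJ)/def2-SVP; reactants and products keep their gas-phase structures, and the solvent model is applied to these in a single-point calculation; which member has the lower, that is the more negative, reaction energy is said only for differences above 1.0 kcal/mol; right-hand side less left-hand side, taken between the reactant and the product, each at its lowest located minimum: that is either member's reaction energy. In the gas phase, -1.5 kcal/mol is computed as the reaction energy of the hydroxymethyl member, -5.1 kcal/mol as that of the carbamoyl member; the two differ by 3.6 kcal/mol, with the carbamoyl member the lower. In a conductor-like polarizable continuum model of acetonitrile the hydroxymethyl member shows a reaction energy of -2.3 kcal/mol, the carbamoyl member one of -6.1 kcal/mol; the two differ by 3.8 kcal/mol, with the carbamoyl member the lower. The difference, the carbamoyl member's reaction energy less the hydroxymethyl member's, is itself a reaction energy: that of a formal exchange, the carbamoyl member's reaction run forwards and the hydroxymethyl member's run backwards. The shifts from the gas phase to the conductor-like model of acetonitrile are -0.8 kcal/mol (the hydroxymethyl member) and -1.0 kcal/mol (the carbamoyl member): the difference goes from -3.6 kcal/mol to -3.8 kcal/mol, a change of 0.2 kcal/mol. The count for this class covers 140 pairs built from 63 reactions: the median sizes are 0.2 kcal/mol for the shift of a reaction energy and 0.2 kcal/mol for the change of a difference; in eight pairs out of ten the change stays at 0.6 kcal/mol or less; 90 pairs can be ranked in the gas phase, and in the conductor-like model of acetonitrile the ranking is unchanged in 87, reversed in none and lost, as too close, in 3; this pair was itself counted. For one more pair from the class, the difference in the conductor-like model of acetonitrile can be put equal to the one in the gas phase, a rule that is off by 0.6 kcal/mol or less eight times out of ten; the ranking is kept in 87 of 90 ranked pairs; in this class one reaction energy alone shifts no more than a difference changes: 0.2 kcal/mol against 0.2 kcal/mol in the median; what is measured is the change of medium, not the error of the continuum model. Carried over unchanged, this pair's difference would be off by 0.2 kcal/mol, within the 0.6 kcal/mol allowed; the carbamoyl member stays the lower member, in the gas phase and in the conductor-like model of acetonitrile.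

How often such an estimate holds was counted on some computed cases of the class; for further cases it may hold less often.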